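Both paths start from the same two molecules, the diene `C[C:5](=[CH2:7])[C:1](C)=[CH2:3]` and the dienophile `CC[C:2](C)=[S:9]`, and both end in the same ring, as drawn in `C[C:5](=[CH2:7])[C:1](C)=[CH2:3].CC[C:2](C)=[S:9]>>CC[C@:2]1(C)[CH2:7][C:5](C)=[C:1](C)[CH2:3][S:9]1`. The diene carries a methyl group on each of its inner carbons, C5 and C1, and its two methylene ends are C7 and C3. The dienophile offers a double bond between C2 and S9, and C2 also bears an ethyl group and a methyl group.

Which bonds change? C7-C2 forms, and C3-S9 forms. C7-C5 drops to a single bond, C1-C3 drops to a single bond, and C2-S9 drops to a single bond, while C5-C1 rises to a double bond. Counting round the product gives S9, C2, C7, C5, C1 and C3, a ring of six atoms with its one double bond between C5 and C1.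

Where, then, is the fork? The drawing is one and the same for both paths, with the same two bonds forming, and the paths part by name alone. One goes through an exo transition state and the other through an endo transition state, each with the reacting atoms in a ring of six atoms, and the name goes by the ethyl group on C2.

How far have the two new bonds come on each path? Progress along a bond needs a measure, and here bond orders are Wiberg bond orders in the IAO basis, at B3LYP-D3(BJ)/def2-SVP. Has C7-C2 or C3-S9 moved further on the exo path? C7-C2 and C3-S9 are about equally far along at the exo transition state. The endo path gets that question too: at the endo transition state, C7-C2 and C3-S9 are about equally far along.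

How high does each path reach? Unless something else is named, barriers are counted from the separated molecules and given in electronic energy, in the gas phase, at ωB97M-V/def2-TZVP//B3LYP-D3(BJ)/def2-SVP. For the two transition states, the barrier in electronic energy above the separated molecules at ωB97M-V/def2-TZVP//B3LYP-D3(BJ)/def2-SVP in the gas phase on the exo path, 13.7 kcal/mol, and that on the endo path, 13.6 kcal/mol, are about the same.

What is the verdict between them? Put as a gap, the barrier in electronic energy above the separated molecules at ωB97M-V/def2-TZVP//B3LYP-D3(BJ)/def2-SVP in the gas phase of the endo path and that of the exo path lie 0.1 kcal/mol apart, which counts as about the same. The endo path and the exo path lie too close to name a winner.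

Do the two transition states differ in their geometry? The lengths of the new bonds and the progress of each are the things to set side by side. The two paths are about the same in the C7-C2 distance, the C3-S9 distance, the share of its change in bond order that C7-C2 has made and the share of its change in bond order that C3-S9 has made, all at the transition state.

Where on the path do they stand? The transition state is early in both paths.

What does the finished ring `CC[C@]1(C)CC(C)=C(C)CS1` hold in energy against the two starting molecules? The reaction energy in electronic energy between the separate, relaxed molecules of the two sides at ωB97M-V/def2-TZVP//B3LYP-D3(BJ)/def2-SVP in the gas phase on the exo path, -37.4 kcal/mol, and that on the endo path, -37.4 kcal/mol, are about the same.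

One further pair of barriers remains, from the method used for the geometries. The barrier in electronic energy above the separated molecules at B3LYP-D3(BJ)/def2-SVP in the gas phase on the exo path, 6.5 kcal/mol, and that on the endo path, 6.4 kcal/mol, are about the same.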